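Notes for later, starting from the drawing. The reactant is `CS[C:8]([O:1][C@@H:4](CC(F)F)[CH2:2]C)=[S:5]`. C4 carries O1, a hydrogen and a difluoroethyl chain. Its neighbour C2 carries a methyl group and H2. O1 leads on to C8, and C8 holds S5 as a double-bonded sulfur plus a methylthio group. The whole step as drawn: `CS[C:8]([O:1][C@@H:4](CC(F)F)[CH2:2]C)=[S:5]>>C/[CH:2]=[CH:4]/CC(F)F.CS[C:8](=[O:1])[SH:5]`.

The step drawn here, read from left to right, is a Chugaev elimination.

Reading the two sides against each other: H2-C2 breaks, C4-O1 breaks and H2-S5 forms. C2-C4 rises to a double bond, O1-C8 rises to a double bond, and C8-S5 drops to a single bond. At the transition state the reacting atoms form a ring of six atoms.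

What to make of that without numbers? The forecaster reasoned that the soft sulfur S5 would bond easily to H2 and that the strong new carbon-oxygen double bond would help. It reasoned that breaking a carbon-hydrogen bond and a carbon-oxygen bond at once would still demand energy. The methyl group on C2 was thought to lend the developing double bond slight stabilization. The forecaster expected the difluoroethyl chain on C4 to disfavor positive charge there and to push the barrier up marginally. The forecaster thought the change from thiocarbonyl to carbonyl would pay strongly and that the trans internal alkene would help further. It guessed that the step would release energy overall.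

Now for the height of the climb. Convention from here on: unless something else is named, an energy here is an electronic energy at ωB97M-V/def2-TZVP on geometries from B3LYP-D3(BJ)/def2-SVP in the gas phase and a barrier is counted from the reactant at its lowest located minimum. The calculation gives this step a barrier of 41.1 kcal/mol at ωB97M-V/def2-TZVP//B3LYP-D3(BJ)/def2-SVP in the gas phase, in electronic energy, above the reactant at its lowest located minimum. The blind forecast of 37.0 kcal/mol for the barrier in electronic energy above the reactant at its lowest located minimum at ωB97M-V/def2-TZVP//B3LYP-D3(BJ)/def2-SVP in the gas phase came out 4.1 kcal/mol too low.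

Where does the count start? A second zero sits on the path itself, and there the step has a barrier of 39.5 kcal/mol at ωB97M-V/def2-TZVP//B3LYP-D3(BJ)/def2-SVP in the gas phase, in electronic energy, above the minimum at the reactant end of the path.

Next question: what does the level do? One set of structures, the saddle point and the minima on both sides as optimised at B3LYP-D3(BJ)/def2-SVP, gives a barrier in electronic energy above the reactant at its lowest located minimum in the gas phase of 36.6 kcal/mol at B3LYP-D3(BJ)/def2-SVP, 37.5 kcal/mol at B3LYP/6-31G(d), 38.7 kcal/mol at ωB97X-D/6-311+G(d,p) and 41.1 kcal/mol at ωB97M-V/def2-TZVP. Level by level, set against B3LYP-D3(BJ)/def2-SVP, B3LYP/6-31G(d)//B3LYP-D3(BJ)/def2-SVP moves the barrier, counted from the reactant at its lowest located minimum, by 0.9 kcal/mol: the two values count as about the same; both barriers are in electronic energy in the gas phase. In the same way, set against B3LYP-D3(BJ)/def2-SVP, ωB97X-D/6-311+G(d,p)//B3LYP-D3(BJ)/def2-SVP raises the barrier, counted from the reactant at its lowest located minimum, by 2.1 kcal/mol; both barriers are in electronic energy in the gas phase.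

Last, where the step leads. The step ends on an 8.4 kcal/mol reaction energy at ωB97M-V/def2-TZVP//B3LYP-D3(BJ)/def2-SVP in the gas phase, in electronic energy, between the minima at the two ends of the path. The geometry's own level gives a 9.0 kcal/mol reaction energy at B3LYP-D3(BJ)/def2-SVP in the gas phase, in electronic energy, between the minima at the two ends of the path. The step also shows an 11.2 kcal/mol reaction energy at ωB97M-V/def2-TZVP//B3LYP-D3(BJ)/def2-SVP in the gas phase, in electronic energy, between the separate, relaxed molecules of the two sides. The blind forecast of -8.0 kcal/mol for the reaction energy in electronic energy between the separate, relaxed molecules of the two sides at ωB97M-V/def2-TZVP//B3LYP-D3(BJ)/def2-SVP in the gas phase came out 19.2 kcal/mol too low.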